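`[H]/N=[CH:1]\[CH:9](C)/[CH:2]=[N:8]/C`

Two bonds define this rearrangement: N8-C1 forms and C1-C9 breaks. In the reactant `[H]/N=[CH:1]\[CH:9](C)/[CH:2]=[N:8]/C`, C9 is a saturated carbon that carries a methyl group, the imine carbon C1 and the carbon C2, and C2 is doubly bonded to N8, which bears a methyl group of its own. In the product `[H]/N=[CH:1]\[N:8](C)/[CH:2]=[CH:9]\C`, C1 is attached to N8. Along with this shift of C1, C2-C9 rises to a double bond and N8-C2 drops to a single bond. The whole step reads `[H]/N=[CH:1]\[CH:9](C)/[CH:2]=[N:8]/C>>[H]/N=[CH:1]\[N:8](C)/[CH:2]=[CH:9]\C`. The reacting atoms C1, C9, C2 and N8 form a ring of four atoms at the saddle point.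

The saddle point and the minima on both sides of it were optimised at B3LYP-D3(BJ)/def2-SVP in the gas phase. Every other level discussed below enters as a single-point energy on those structures. Two matters are open. How high is the barrier to moving C1 from C9 to N8? By how many kilocalories per mole does the answer differ when these structures are evaluated at another level? On the convention used for this case: unless something else is named, an energy here is an electronic energy at B3LYP-D3(BJ)/def2-SVP in the gas phase, and a barrier is counted from the minimum at the reactant end of the path.

The shifts are taken up ahead of the absolute values. For the level that omits the dispersion term, in electronic energy in the gas phase, the change from B3LYP-D3(BJ)/def2-SVP to B3LYP/def2-SVP//B3LYP-D3(BJ)/def2-SVP raises the barrier, counted from the minimum at the reactant end of the path, by 1.1 kcal/mol. For the remaining level, in electronic energy in the gas phase, the change from B3LYP-D3(BJ)/def2-SVP to M06-2X/def2-TZVP//B3LYP-D3(BJ)/def2-SVP raises the barrier, counted from the minimum at the reactant end of the path, by 1.7 kcal/mol. What is shown concerns these three levels and this one saddle point, and a ranking of the levels lies outside the scope of the case.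

As for the barriers themselves, keeping the structures of the saddle point and of the minima on both sides as B3LYP-D3(BJ)/def2-SVP gave them, the barrier in electronic energy above the minimum at the reactant end of the path in the gas phase is 69.7 kcal/mol at B3LYP-D3(BJ)/def2-SVP, 70.8 kcal/mol at B3LYP/def2-SVP and 71.4 kcal/mol at M06-2X/def2-TZVP.

The energy balance between the two minima is a separate matter. At the geometry's own level the step has a -4.9 kcal/mol reaction energy in electronic energy between the minima at the two ends of the path at B3LYP-D3(BJ)/def2-SVP in the gas phase. The first single-point evaluation yields a -4.1 kcal/mol reaction energy in electronic energy between the minima at the two ends of the path at B3LYP/def2-SVP//B3LYP-D3(BJ)/def2-SVP in the gas phase. The second single-point evaluation yields a -3.9 kcal/mol reaction energy in electronic energy between the minima at the two ends of the path at M06-2X/def2-TZVP//B3LYP-D3(BJ)/def2-SVP in the gas phase.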